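Start with what the drawing tells you: `Fc1ccc([C:7]#[N+:9][CH2-:1])cc1.C/[CH:3]=[CH:4]\CC#N>>C[C@@H:3]1[CH2:1][N:9]=[C:7](c2ccc(F)cc2)[C@@H:4]1CC#N`. Look at the atoms that react. C7 carries a para-fluorophenyl ring and is triply bonded to N9, which has the formal positive charge. N9 is joined to C1, a methylene end with the formal negative charge. In the alkene, C3 bears a methyl group and C4 bears a cyanomethyl group. As drawn, from left to right, this step is a 1,3-dipolar cycloaddition of a nitrile ylide to an alkene. Two bonds form, C7-C4 and C1-C3, while C4-C3 drops to a single bond and C7-N9 drops to a double bond. The drawn product holds a five-membered ring with one nitrogen in it.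

So how high is the barrier of this step? Which kind of energy do you quote, and from which zero? For a start, unless the sentence names something else, read every energy as electronic energy at ωB97M-V/def2-TZVP on geometries from B3LYP-D3(BJ)/def2-SVP in the gas phase and every barrier as measured from the separated molecules. On that footing the saddle point has a 5.7 kcal/mol barrier in electronic energy above the separated molecules at ωB97M-V/def2-TZVP//B3LYP-D3(BJ)/def2-SVP in the gas phase.

Now walk through the kinds of energy. What happens with the zero-point term? The calculation gives a 6.7 kcal/mol barrier in electronic energy with zero-point energy above the separated molecules at ωB97M-V/def2-TZVP//B3LYP-D3(BJ)/def2-SVP in the gas phase. And enthalpy? Here you read a 6.3 kcal/mol barrier in enthalpy above the separated molecules at ωB97M-V/def2-TZVP//B3LYP-D3(BJ)/def2-SVP in the gas phase. Free energy comes next, and the saddle point has a 19.6 kcal/mol barrier in free energy (harmonic, 1 atm) above the separated molecules at ωB97M-V/def2-TZVP//B3LYP-D3(BJ)/def2-SVP in the gas phase.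

The treatment after Grimme gives each vibration an entropy between that of a harmonic oscillator and that of a free rotor, the softer the vibration the closer to the rotor, while zero-point energy and enthalpy stay harmonic. That treatment brings a 20.6 kcal/mol barrier in free energy (low modes after Grimme, 1 atm) above the separated molecules at ωB97M-V/def2-TZVP//B3LYP-D3(BJ)/def2-SVP in the gas phase. What about the standard state? Change it, and the harmonic treatment shows a 17.7 kcal/mol barrier in free energy (harmonic, 1 M) above the separated molecules at ωB97M-V/def2-TZVP//B3LYP-D3(BJ)/def2-SVP in the gas phase. The treatment after Grimme shows an 18.7 kcal/mol barrier in free energy (low modes after Grimme, 1 M) above the separated molecules at ωB97M-V/def2-TZVP//B3LYP-D3(BJ)/def2-SVP in the gas phase.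

Where does the count begin? So far you have stood on the separated molecules. The two partners also form a complex, and that minimum is a zero of its own. Take that zero and the saddle point has a 12.2 kcal/mol barrier in electronic energy above the complex of the two partners at ωB97M-V/def2-TZVP//B3LYP-D3(BJ)/def2-SVP in the gas phase. Free energy on this zero shows a 16.0 kcal/mol barrier in free energy (harmonic, 1 atm) above the complex of the two partners at ωB97M-V/def2-TZVP//B3LYP-D3(BJ)/def2-SVP in the gas phase. The treatment after Grimme shows a 14.5 kcal/mol barrier in free energy (low modes after Grimme, 1 atm) above the complex of the two partners at ωB97M-V/def2-TZVP//B3LYP-D3(BJ)/def2-SVP in the gas phase. How far apart do the two zeros lie? Counted from the complex of the two partners the barrier in electronic energy at B3LYP-D3(BJ)/def2-SVP in the gas phase is 7.6 kcal/mol higher than counted from the separated molecules. The depth of the complex is no sharp number here: in a double-zeta basis close partners borrow each other's basis functions, and that lowers both the complex and the transition state by a few kcal/mol against the separated molecules.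

Where does the step lead? The path closes on a -64.2 kcal/mol reaction energy in electronic energy between the minima at the two ends of the path at B3LYP-D3(BJ)/def2-SVP in the gas phase. The step ends with a -71.0 kcal/mol reaction energy in electronic energy between the minima at the two ends of the path at ωB97M-V/def2-TZVP//B3LYP-D3(BJ)/def2-SVP in the gas phase.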